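The bonds to be made and broken are named by the atom labels of the drawing: `CC(=O)/[CH:2]=[N+:7](\C)[CH2-:8].CO[CH:1]=[CH2:5]>>CO[C@@H:1]1[C@H:2](C(C)=O)[N:7](C)[CH2:8][CH2:5]1`. As drawn, from left to right, this step is a 1,3-dipolar cycloaddition of an azomethine ylide to an alkene. Two bonds have to be made, C2-C1 and C8-C5, and the drawing marks none as broken. The ylide is a three-atom unit of C2, N7 and C8. C2 carries one hydrogen and an acetyl group and is double-bonded to N7. N7 carries a methyl group and the formal positive charge. C8 is a methylene end with the formal negative charge, singly bonded to N7. The alkene is methyl vinyl ether, in which C1 bears the methoxy group and one hydrogen, and C5 is a methylene end. C1-C5 drops to a single bond. The carbon-nitrogen double bond of the ylide ends up single, and both formal charges are gone in the product, where N7 is a neutral amine nitrogen. The product has a five-membered ring of C1, C2, N7, C8 and C5, with the methoxy group on C1 and the acetyl group on the neighbouring C2. Both C1 and C2 are drawn as stereocentres. As its zero a barrier has the separated molecules; a solvent model enters by single points alone, on the geometries optimised in the gas phase; the barriers told here are electronic energies, all at B3LYP-D3(BJ)/def2-SVP. This step's barrier stands at 2.4 kcal/mol in the gas phase and at 3.6 kcal/mol in a conductor-like polarizable continuum model of toluene, and the shift is +1.2 kcal/mol. Taking the 112 counted steps of the class together, the shifts centre on a median of +1.3 kcal/mol, with eight of ten inside +1.0 kcal/mol to +1.9 kcal/mol; this step, itself counted, lies within that span. As for a further step of this class, add 1.3 kcal/mol to its barrier in the gas phase to estimate the one in the conductor-like model of toluene; the margin on that is 0.6 kcal/mol, the span's greatest distance from the median; the margin is as wide as the shift scatters in the class and says nothing of a model's accuracy. For the step at hand, 2.4 kcal/mol plus 1.3 kcal/mol gives 3.7 kcal/mol; the barrier computed in the conductor-like model of toluene is 3.6 kcal/mol, a distance of 0.1 kcal/mol, inside the margin; without the 1.3 kcal/mol of the rule the gap is 1.2 kcal/mol.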